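`COc1ccc(/[C:9](=[N:7]\C)[N:6]=[N+:4]=[N-:1])cc1>>COc1ccc(-[c:9]2[n:7](C)[n:1][n:4][n:6]2)cc1`

`CC(C)(C)/[C:9](=[N:7]\C)[N:6]=[N+:4]=[N-:1]>>CC(C)(C)[c:9]1[n:7](C)[n:1][n:4][n:6]1`

The pair shown is made of two reactions of a single class: each time, from left to right as drawn, an azide-tetrazole ring closure.

One group is swapped between the two reactions: the 4-methoxyphenyl member has a 4-methoxyphenyl group on C9 where the tert-butyl member has a tert-butyl group. The bond changes are the same in both, and I can tell them once.

Left-hand side of each reaction: an open chain. C9 is double-bonded to N7, which bears a methyl group, and single-bonded to N6, the near end of the azide chain N6, N4, N1. N4 carries a formal positive charge and N1 a formal negative charge.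

Right-hand side: a five-membered ring of C9, N7, N1, N4 and N6, one carbon and four nitrogens, with no formal charges.

The new bond is N7-N1, and it closes the ring. No connection between atoms is gone. With the ring written in alternating single and double bonds, N7-C9 and N6-N4 drop to single bonds and C9-N6 rises to a double bond.

The swapped group sits directly on C9, an atom whose bonds change, on both sides: on the left at the carbon of the carbon-nitrogen double bond, on the right at the ring carbon between N7 and N6. N7 lies next to C9, and N1 one atom beyond.

Only the level changes; the reaction energies stay electronic and in the gas phase; one definition serves both members: right-hand side less left-hand side, taken between the reactant and the product, each at its lowest located minimum; the same structures, those optimised at B3LYP-D3(BJ)/def2-SVP, are used at both levels; reaction energies are ranked with their signs, the more negative being the lower, and not ranked at 1.0 kcal/mol or less apart.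

At B3LYP-D3(BJ)/def2-SVP the reaction energy of the 4-methoxyphenyl member is -18.3 kcal/mol and that of the tert-butyl member -20.2 kcal/mol; the difference comes to 1.9 kcal/mol, and the lower value belongs to the tert-butyl member.

At B3LYP-D3(BJ)/def2-TZVP the 4-methoxyphenyl member shows a reaction energy of -16.8 kcal/mol, the tert-butyl member one of -19.2 kcal/mol; the tert-butyl member's reaction energy is the lower of the two, by 2.4 kcal/mol.

The difference, the tert-butyl member's reaction energy less the 4-methoxyphenyl member's, is itself a reaction energy: that of a formal exchange, the tert-butyl member's reaction run forwards and the 4-methoxyphenyl member's run backwards.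

From B3LYP-D3(BJ)/def2-SVP to B3LYP-D3(BJ)/def2-TZVP, +1.5 kcal/mol is the shift of the 4-methoxyphenyl member's reaction energy and +1.0 kcal/mol that of the tert-butyl member's; that takes the difference from -1.9 kcal/mol to -2.4 kcal/mol: a change of 0.5 kcal/mol.

From 391 reactions of this class 447 pairs were formed and counted: 0.1 kcal/mol is the median size of a difference's change, 0.1 kcal/mol that of a reaction energy's shift; in eight pairs out of ten the change is 0.3 kcal/mol or less; for the 162 pairs that can be ranked at B3LYP-D3(BJ)/def2-SVP, the ranking at B3LYP-D3(BJ)/def2-TZVP is the same in 153, reversed in none and too close to call in 9; the pairs counted for the class include this pair.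

For a pair of the class that was not counted, take the difference at B3LYP-D3(BJ)/def2-TZVP to be its value at B3LYP-D3(BJ)/def2-SVP: within 0.3 kcal/mol of that value eight times out of ten; the lower member stays the lower in 153 of 162 pairs that can be ranked; single reaction energies are shifted no more than differences in this class: 0.1 kcal/mol against 0.1 kcal/mol in the median; whether either level is right in itself, these counts do not say.

Held against that rule, this pair's difference changes by 0.5 kcal/mol, outside the rule's 0.3 kcal/mol; the ranking is the same both times: the tert-butyl member lies lower at B3LYP-D3(BJ)/def2-SVP and at B3LYP-D3(BJ)/def2-TZVP.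

How often such an estimate holds was counted on some computed cases of the class; for further cases it may hold less often.

B3LYP-D3(BJ)/def2-TZVP puts the reaction energies too high: on the same geometries ωB97M-V/def2-TZVP gives -23.7 kcal/mol for the 4-methoxyphenyl member and -26.8 kcal/mol for the tert-butyl member.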